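Student: How far apart do two calculations on one set of geometries put the barrier of this step, and what do I allow for on a next step of its class?

Tutor: Start from the drawing and the groups at its reacting atoms: `C1CO[B:2]([CH2:3][C:1](C2CC2)=[O:9])OC1>>C1CO[B:2]([O:9][C:1](C2CC2)=[CH2:3])OC1`. As drawn, from left to right, this step is a 1,3-shift of boron from carbon to oxygen in an alpha-boryl ketone. The reactant is a ketone. Its carbonyl carbon C1 bears O9, a cyclopropyl group and the methylene carbon C3. C3 carries two hydrogens and the boron atom B2, and B2 carries two further oxygens. Those oxygens belong to a six-membered ring of boron, two oxygens and three methylene carbons. In the step, B2-O9 forms and B2-C3 breaks. C1-O9 drops to a single bond, and C3-C1 rises to a double bond. In the product, B2 bears three oxygens, O9 is bonded to both B2 and C1, and C3 is a terminal methylene carbon. Electronic energies in the gas phase, barriers from the reactant at its lowest located minimum; both levels on geometries from B3LYP-D3(BJ)/def2-SVP. At B3LYP/def2-SVP this step's barrier is 28.6 kcal/mol, at B3LYP-D3(BJ)/def2-SVP 29.0 kcal/mol: a move by +0.4 kcal/mol. The 88 steps of its class computed alike show +0.9 kcal/mol in the median for that change, eight of ten between 0.0 kcal/mol and +2.4 kcal/mol: this step lies inside that span. The class's median move, +0.9 kcal/mol, is smaller than the allowance, so it is the allowance that counts; take what B3LYP/def2-SVP gives for the barrier of a next step computed alike, add the class's median, and the result estimates the B3LYP-D3(BJ)/def2-SVP barrier within an allowance of 1.5 kcal/mol: eight of ten or more of the steps counted came within the allowance. Left as they are, this step's two barriers are 0.4 kcal/mol apart; the median puts the sum at 29.5 kcal/mol, a distance of 0.5 kcal/mol: within the allowance; here the barrier at B3LYP/def2-SVP taken as it is lies nearer than the sum. This step does not belong to the 88 steps counted.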